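In `[H]/N=[C:5](/[NH:6][C:1](=C)C)[NH:3]N>>C=[C:1](C)[NH:3]N.N=[C:5]=[NH:6]`, N3-C1 has to form, while N6-C1 and N3-C5 have to break. The steps of one class all share one pattern of changing bonds between the same elements; in this step a carbon-nitrogen bond forms, two carbon-nitrogen bonds break and a carbon-nitrogen single bond becomes a double bond; the members are steps that start from one molecule, taken from a public data set and computed anew. Membership goes by the changing bonds and by which of them share an atom, not by what else the molecule bears; the largest member has 10 non-hydrogen atoms. The reactant `[H]/N=[C:5](\[NH:3]N)[NH:6][C:1](=C)C` is an open chain built on C5, a carbon with three nitrogen neighbours: an unlabelled imino nitrogen, joined by a double bond and carrying one hydrogen, and N6 and N3, each joined by a single bond. N6 carries one hydrogen and links C5 to C1. C1 is an alkene carbon: it bears a methyl group and a terminal methylene group, the latter joined by the double bond, and its third neighbour is N6. N3 carries one hydrogen and a terminal amino group. C1, N3, C5 and N6 are the reacting atoms, and at the saddle point they form a ring of four atoms. N6-C5 rises to a double bond. The step gives two molecules. In `C=[C:1](C)[NH:3]N`, the new bond N3-C1 ties the alkene carbon C1 to the nitrogen that bears the amino group. In `N=[C:5]=[NH:6]`, C5 has two double bonds, one to N6 and one to the imino nitrogen, and N6 bears one hydrogen. Barriers from the minimum at the reactant end of the path, in electronic energy, in the gas phase, on geometries optimised at B3LYP-D3(BJ)/def2-SVP. This step's barrier is 70.1 kcal/mol at M06-2X/def2-TZVP and 68.8 kcal/mol at ωB97M-V/def2-TZVP: it moves by -1.3 kcal/mol. The class's own record, 162 steps computed alike: a median move of -1.2 kcal/mol, eight of ten from -1.9 kcal/mol to -0.5 kcal/mol: this step lies inside that span. An estimate for a next step of the class computed alike: its barrier at M06-2X/def2-TZVP and the class's median on top, 0.7 kcal/mol either way, for the barrier at ωB97M-V/def2-TZVP; eight of ten or more of the counted steps bear that out. Two distances for this step: 1.3 kcal/mol between its barriers at M06-2X/def2-TZVP and at ωB97M-V/def2-TZVP as they stand, 0.1 kcal/mol once the median is added (68.9 kcal/mol): the latter is within the allowance. This step is one of the 162 steps counted.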